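I begin with the drawing: `C[C:3]#[N+:1][S-:8].C[C:4](C)=[CH:2]c1ccco1>>C[C:3]1=[N:1][S:8][C@@H:2](c2ccco2)[C:4]1(C)C`. The partner `C[C:3]#[N+:1][S-:8]` is the same in both members. In it, C3 bears a methyl group and N1 joins C3 to S8. The alkene `C[C:4](C)=[CH:2]c1ccco1` has two methyl groups on C4. C2 bears one hydrogen and the 2-furyl ring. That ring is the one change. The other member has a cyanomethyl group in its place, as in `C[C:4](C)=[CH:2]CC#N`. Two bonds form: C3-C4 and S8-C2. C4-C2 drops to a single bond. C3-N1 is drawn triple on one side and double on the other. The product `C[C:3]1=[N:1][S:8][C@@H:2](c2ccco2)[C:4]1(C)C` has a five-membered ring. I fix the position of the change. It sits directly on C2, an atom that gets a new bond. C4 is next to it.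

One would expect the 2-furyl ring to extend the pi system of the alkene. The forecaster reasoned that this extension would narrow the orbital gap to the partner in either direction of electron flow. It reasoned that the ring would also spread any charge or radical character on the alkene carbons. The forecaster expected the cyanomethyl group to act only inductively across its saturated carbon. The forecaster concluded that the 2-furyl member would have the lower barrier and guessed the size of the gap.

Barriers are counted from the separated molecules; unless something else is named they are given in electronic energy, in the gas phase, at ωB97M-V/def2-TZVP//B3LYP-D3(BJ)/def2-SVP. First the order of the two members: the blind forecast that the 2-furyl member would have the lower barrier does not hold: the barrier in electronic energy above the separated molecules at ωB97M-V/def2-TZVP//B3LYP-D3(BJ)/def2-SVP in the gas phase for the 2-furyl member, 14.4 kcal/mol, is higher than that for the cyanomethyl member, 12.2 kcal/mol. I write the difference down as one number. The barrier in electronic energy above the separated molecules at ωB97M-V/def2-TZVP//B3LYP-D3(BJ)/def2-SVP in the gas phase of the 2-furyl member lies 2.2 kcal/mol above that of the cyanomethyl member. The blind forecast of 1.5 kcal/mol for the gap by which the 2-furyl member would lie below the other, both barriers taken in electronic energy above the separated molecules at ωB97M-V/def2-TZVP//B3LYP-D3(BJ)/def2-SVP in the gas phase, came out 3.7 kcal/mol too large.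

I keep that number in mind and move to the transition states. I read the two members side by side, one bond at a time. Bond orders are Wiberg bond orders in the IAO basis, at B3LYP-D3(BJ)/def2-SVP. The transition state is early in both members.

The group stands on C2. The bond to ask about now is S8-C2. I take its distance: S8-C2 at the transition state of the cyanomethyl member, 2.69 Å, is shorter than that bond at the transition state of the 2-furyl member, 2.87 Å. In bond order, the share of its change in bond order that S8-C2 has made at the transition state of the 2-furyl member, 22%, is smaller than that at the transition state of the cyanomethyl member, 28%.

Then I go to the neighbour of C2. C4 meets C3 there, in the bond C3-C4. For this bond, C3-C4 at the transition state of the 2-furyl member, 2.19 Å, is shorter than that bond at the transition state of the cyanomethyl member, 2.25 Å. Its change in bond order comes next: the share of its change in bond order that C3-C4 has made at the transition state of the cyanomethyl member, 30%, and that at the transition state of the 2-furyl member, 33%, are about the same.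

Where does the step end? The reaction energy in electronic energy between the separate, relaxed molecules of the two sides at ωB97M-V/def2-TZVP//B3LYP-D3(BJ)/def2-SVP in the gas phase for the 2-furyl member, -47.3 kcal/mol, is higher than that for the cyanomethyl member, -49.2 kcal/mol. I also want the barriers from the method behind the geometries. The barrier in electronic energy above the separated molecules at B3LYP-D3(BJ)/def2-SVP in the gas phase for the cyanomethyl member, 7.2 kcal/mol, is lower than that for the 2-furyl member, 8.4 kcal/mol.

Does the S8-C2 distance at the transition state go along with the barrier here?

In this pair the lower barrier in electronic energy above the separated molecules at ωB97M-V/def2-TZVP//B3LYP-D3(BJ)/def2-SVP in the gas phase goes with the shorter S8-C2 distance at the transition state.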